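Let us stand at the reactant end of the path, with both molecules on the board and the product written to the right of the arrow: `COC(=O)[N:2]=[N+:5]=[N-:1].Clc1cccc([C:3]#[CH:4])c1>>COC(=O)[n:2]1[n:5][n:1][cH:4][c:3]1-c1cccc(Cl)c1`. As drawn, from left to right, this step is a 1,3-dipolar cycloaddition of an azide to an alkyne.

We take the left side slowly. The azide is a chain of three nitrogens in the order N2, N5, N1. N2 carries the ester group, N5 carries the formal positive charge and N1 the formal negative charge. The other molecule is the alkyne, whose triple bond joins C3 and C4. C3 carries the chlorophenyl ring, and C4 carries the hydrogen.

Now the right side. The product is drawn with a five-membered ring. Walking round that ring, we meet N2, N5, N1, C4 and C3 in turn, and the walk returns to N2. N2 and C3 are bonded here and unbonded on the left, so N2-C3 is a new bond. The same reading makes N1-C4 a new bond, and that one closes the ring. N5-N1 stays a bond on both sides of the arrow, and so does C3-C4. The ester group stays on N2 and the chlorophenyl ring stays on C3, so these two groups stand on neighbouring ring atoms.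

We want numbers now, and the ground rules come with them: here the level is B3LYP-D3(BJ)/def2-SVP in the gas phase, energies are told in electronic energy and a barrier is measured from the complex of the two partners, save where something else is named. For the bonds, charges are IAO charges and bond orders are Wiberg bond orders in the IAO basis.

Our two distances to watch are N2-C3 and N1-C4: at 24% of the stretch of the path in which the bonds change, the electronic energy at B3LYP-D3(BJ)/def2-SVP in the gas phase is 21.5 kcal/mol above the complex of the two partners, with N2-C3 at 2.36 Å (bond order 0.18), N1-C4 at 2.10 Å (0.30).

Where does the transition state lie? The transition state is reached at 29% of the stretch of the path in which the bonds change. How high does the climb go? The calculation finds a 21.7 kcal/mol barrier at B3LYP-D3(BJ)/def2-SVP in the gas phase, in electronic energy, above the complex of the two partners. Right beside it stands a 27.2 kcal/mol barrier at ωB97M-V/def2-TZVP//B3LYP-D3(BJ)/def2-SVP in the gas phase, in electronic energy, above the complex of the two partners.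

How far has the pair of forming bonds come at the transition state? The two forming bonds have made 24% of their change in bond order at the transition state, on average: by that measure (under 40% early, over 60% late) it is early; where it lies on the way, in per cent of the stretch, is another measure.

Do the two bonds change together or one after the other? Along the path N2-C3 lags behind N1-C4. Where on the stretch does each pass the middle of its change? N1-C4 is half changed at 44% of the stretch of the path in which the bonds change, and N2-C3 is half changed at 62% of that stretch. The path runs in one stage.

We turn back to N2-C3 and N1-C4 once more: at 98% of the stretch of the path in which the bonds change, the electronic energy at B3LYP-D3(BJ)/def2-SVP in the gas phase is 36.7 kcal/mol below the complex of the two partners, with N2-C3 at 1.52 Å (bond order 1.08), N1-C4 at 1.38 Å (1.27).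

The point at 98% of that stretch is not the path's end: its energy stands 17.7 kcal/mol above the minimum at the product end of the path. The step carries a reaction energy of -54.4 kcal/mol at B3LYP-D3(BJ)/def2-SVP in the gas phase, in electronic energy, between the minima at the two ends of the path.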